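`C[Si](C)(C)[CH:9]=[N+:1]=[N-:5].CC(=O)[C:2]#[CH:6]`

A trimethylsilyl group sits directly on C9 of the diazo compound `C[Si](C)(C)[CH:9]=[N+:1]=[N-:5]`, where one hydrogen is the carbon's other substituent, and an acetyl group sits directly on C2 of the alkyne `CC(=O)[C:2]#[CH:6]`, whose second alkyne carbon, C6, bears a hydrogen. The reaction as drawn is `C[Si](C)(C)[CH:9]=[N+:1]=[N-:5].CC(=O)[C:2]#[CH:6]>>CC(=O)[C:2]1=[CH:6][N:5]=[N:1][C@@H:9]1[Si](C)(C)C`. As drawn, from left to right, this step is a 1,3-dipolar cycloaddition of a diazo compound to an alkyne. In the diazo compound, C9, N1 and N5 form an unbranched chain joined by two double bonds, with a formal positive charge on N1, the middle atom, and a formal negative charge on N5, the terminal atom. In the alkyne, a triple bond joins C2 and C6. The carbonyl carbon of the acetyl group is bonded to C2, placing the carbon-oxygen double bond next to the triple bond, and C6 carries no group beyond its hydrogen. The two ends of the chain, C9 and N5, are the atoms that bind the alkyne: C9 bonds to C2, the carbon with the acetyl group, and N5 bonds to C6, the carbon with the hydrogen. Two bonds form, C9-C2 and N5-C6. C9-N1 drops to a single bond, and C2-C6 drops from a triple to a double bond. N1-N5 is drawn as a double bond on both sides of the arrow. The product holds a new ring of five atoms, with no formal charges on N1 and N5. In this ring C9 is a stereocentre bearing hydrogen, the trimethylsilyl group, N1 and C2, while the acetyl group stays on C2 and the hydrogen on C6. Counted from the separated molecules: electronic energies, gas phase, geometries from B3LYP-D3(BJ)/def2-SVP throughout. -1.3 kcal/mol: by so much this step's barrier moves from M06-2X/def2-TZVP, 13.2 kcal/mol, to ωB97M-V/def2-TZVP, 11.9 kcal/mol. Eight of ten of the 226 steps of its class computed alike show a move between -2.4 kcal/mol and -1.4 kcal/mol, with a median of -1.9 kcal/mol: this step lies over the upper end of that span. Add the class's median to a barrier at M06-2X/def2-TZVP: in eight of ten or more of these steps the sum lay within 0.5 kcal/mol of the barrier at ωB97M-V/def2-TZVP; on a next step of the class allow for as much. This step's own sum, 11.3 kcal/mol, misses its barrier at ωB97M-V/def2-TZVP by 0.6 kcal/mol: more than the allowance.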